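Here is the drawing: `Cl/[CH:4]=[CH:1]/[CH:8]=[CH2:9].O=C[C:5](F)=[CH2:2]>>O=C[C@:5]1(F)[CH2:9][CH:8]=[CH:1][C@@H:4](Cl)[CH2:2]1`. Chlorine sits on C4, at one end of a four-carbon chain with two double bonds, and the other end of that chain, C9, is a bare methylene end. On the second molecule, C5 carries both a fluorine and a formyl group, and its neighbour C2 is a bare methylene end. The step drawn here, read from left to right, is a Diels-Alder reaction. The new bonds are C9-C5 and C4-C2, so a ring of six atoms closes. C8-C1 rises to a double bond. C9-C8 drops to a single bond, C1-C4 drops to a single bond, and C5-C2 drops to a single bond. In the product, C5 is a ring carbon holding the fluorine and the formyl group, and C4 holds the chlorine.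

A chemist planning this wants to know two things: how hard the step is, and how much energy comes out. The forecaster reasoned that the aldehyde group should activate the C5-C2 double bond. The forecaster judged that pairing the chlorine end with C2 was not the best-matched choice, so the barrier should sit a little above that of the simplest activated case. A new quaternary centre at C5 was expected to add a further cost. The forecaster argued that trading two weaker pi bonds for two stronger sigma bonds should make the step strongly downhill.

The saddle point in question is the exo one, with the carbonyl group s-cis. Before any figure, the terms need fixing: unless something else is named, an energy here is an electronic energy at ωB97M-V/def2-TZVP on geometries from B3LYP-D3(BJ)/def2-SVP in the gas phase and a barrier is counted from the separated molecules. The calculation gives a barrier of 18.1 kcal/mol at ωB97M-V/def2-TZVP//B3LYP-D3(BJ)/def2-SVP in the gas phase, in electronic energy, above the separated molecules. The blind forecast of 20.0 kcal/mol for the barrier in electronic energy above the separated molecules at ωB97M-V/def2-TZVP//B3LYP-D3(BJ)/def2-SVP in the gas phase lies 1.9 kcal/mol over the calculated value and counts as a hit.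

A barrier also depends on where the count starts. The climb comes out as a barrier of 19.7 kcal/mol at ωB97M-V/def2-TZVP//B3LYP-D3(BJ)/def2-SVP in the gas phase, in electronic energy, above the complex of the two partners. The geometries come from a different level, and the two starting points can be compared there as well. Counted from the complex of the two partners the barrier in electronic energy at B3LYP-D3(BJ)/def2-SVP in the gas phase is 3.6 kcal/mol higher than counted from the separated molecules. One caution: in a basis of this size each partner borrows the other's basis functions once the two are close, which lowers the complex and the transition state by a few kcal/mol against the separated molecules (basis-set superposition).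

Now keep the structures fixed and change only the method used for the energy. Side by side, on the geometries optimised at B3LYP-D3(BJ)/def2-SVP, the saddle point's and those of the minima on both sides, the barrier in electronic energy above the separated molecules in the gas phase comes to 11.4 kcal/mol at B3LYP-D3(BJ)/def2-SVP, 11.2 kcal/mol at B3LYP-D3(BJ)/6-31G(d), 14.2 kcal/mol at M06-2X/6-31G(d), 12.1 kcal/mol at PBE0-D3(BJ)/def2-TZVP and 18.1 kcal/mol at ωB97M-V/def2-TZVP. Each of these can be set against the level of the geometries. To begin with, going from B3LYP-D3(BJ)/def2-SVP to B3LYP-D3(BJ)/6-31G(d)//B3LYP-D3(BJ)/def2-SVP, in electronic energy in the gas phase, moves the barrier, counted from the separated molecules, by 0.2 kcal/mol: the two values count as about the same. Next, going from B3LYP-D3(BJ)/def2-SVP to M06-2X/6-31G(d)//B3LYP-D3(BJ)/def2-SVP, in electronic energy in the gas phase, raises the barrier, counted from the separated molecules, by 2.8 kcal/mol. And finally, going from B3LYP-D3(BJ)/def2-SVP to PBE0-D3(BJ)/def2-TZVP//B3LYP-D3(BJ)/def2-SVP, in electronic energy in the gas phase, moves the barrier, counted from the separated molecules, by 0.7 kcal/mol: the two values count as about the same.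

That leaves the question of where the step leads. The step shows a -37.0 kcal/mol reaction energy at B3LYP-D3(BJ)/def2-SVP in the gas phase, in electronic energy, between the minima at the two ends of the path. The path ends on a -42.5 kcal/mol reaction energy at ωB97M-V/def2-TZVP//B3LYP-D3(BJ)/def2-SVP in the gas phase, in electronic energy, between the minima at the two ends of the path. The two sides have a -48.4 kcal/mol reaction energy at ωB97M-V/def2-TZVP//B3LYP-D3(BJ)/def2-SVP in the gas phase, in electronic energy, between the separate, relaxed molecules of the two sides. The blind forecast of -35.0 kcal/mol for the reaction energy in electronic energy between the separate, relaxed molecules of the two sides at ωB97M-V/def2-TZVP//B3LYP-D3(BJ)/def2-SVP in the gas phase lies 13.4 kcal/mol over the calculated value.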